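`CS[C:7](=[S:4])[O:9][c:2]1cccc(COC(C)=O)c1`

Two bonds at C2 are at stake in `CS[C:7](=[S:4])[O:9][c:2]1cccc(COC(C)=O)c1>>CS[C:7]([S:4][c:2]1cccc(COC(C)=O)c1)=[O:9]`: C2-S4 has to be made and C2-O9 has to be broken. The step drawn here, read from left to right, is a 1,3 shift of an aryl group from oxygen to sulfur in O-aryl thiono compounds.

What can be read from the drawing alone? C2 is a carbon of a benzene ring, and a methylene group bearing an ester group stands meta to it. O9 and S4 both sit on C7, which also carries a methylsulfanyl group and keeps all three of its neighbours in the product. C7-S4 drops to a single bond and O9-C7 rises to a double bond. Does the drawing tell how any of this comes about? It gives atoms and connections, and a sceptic wants distances.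

How long are the two bonds at the saddle point? The optimised structure has lengths of 2.32 Å for C2-S4 and 1.87 Å for C2-O9 at the transition state. For comparison, the end points of the two bonds are C2-O9 measuring 1.39 Å at the reactant end of the path and C2-S4 measuring 1.79 Å at the product end of the path. A length by itself leaves open how far a bond has come, and these two bonds join different atoms to C2. The bond orders have to be asked for as well.

The charges are IAO charges and the bond orders are of Wiberg's kind, in the IAO basis, at B3LYP-D3(BJ)/def2-SVP. The saddle point has a C2-S4 bond order of 0.51 at the transition state and a C2-O9 bond order of 0.42. C2-S4 has made 51% of its change in bond order, and C2-O9 has made 56% of its change in bond order. What about the pair of bonds at C7? Here the calculation has an O9-C7 bond order of 1.43 and a C7-S4 bond order of 1.33.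

Where between reactant and product does this structure lie? On average the two forming and breaking bonds stand at 53% of their change in bond order. The saddle point is central, with a synchronicity of 0.95 at the transition state. Does the path pause anywhere on the way? The path has a single stage.

Does charge collect on C2, or on the atoms at either side of it? For C2 itself, a charge of 0.20 e on C2 at the reactant end of the path stands beside a charge of 0.16 e on C2 at the transition state. For the oxygen, a charge of -0.29 e on O9 at the reactant end of the path stands beside a charge of -0.37 e on O9 at the transition state. For the sulfur, a charge of -0.17 e on S4 at the reactant end of the path stands beside a charge of -0.05 e on S4 at the transition state.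

Only now comes the question of height, and it needs a convention. Here it is the setting, unless another is named: electronic energy, ωB97M-V/def2-TZVP//B3LYP-D3(BJ)/def2-SVP, the gas phase, with a barrier measured from the reactant at its lowest located minimum. For this shift the calculation finds a 41.8 kcal/mol barrier in electronic energy above the reactant at its lowest located minimum at ωB97M-V/def2-TZVP//B3LYP-D3(BJ)/def2-SVP in the gas phase. And where does the step end? Its end point comes with a reaction energy of -15.2 kcal/mol in electronic energy between the reactant and the product, each at its lowest located minimum at ωB97M-V/def2-TZVP//B3LYP-D3(BJ)/def2-SVP in the gas phase.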